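The bonds to be made and broken are named by the atom labels of the reaction `O=c1o[cH:2][cH:8][c:6](C(F)(F)F)[cH:9]1.CC(=O)[C:1]#[CH:7]>>CC(=O)[C:1]1=[CH:7][C@H:2]2OC(=O)[C@@H:9]1[C:6](C(F)(F)F)=[CH:8]2`. The step drawn here, read from left to right, is a Diels-Alder reaction of a 2-pyrone with an alkyne. The pyrone `O=c1o[cH:2][cH:8][c:6](C(F)(F)F)[cH:9]1` is a six-membered ring of five carbons and one oxygen. Its unlabelled carbonyl carbon is bonded to the ring oxygen and to C9, and the ring oxygen is bonded to C2. From C2 the ring runs through C8 and C6 to C9. Drawn with localised bonds, the ring has double bonds at C8-C2 and C9-C6 and a single bond at C6-C8. C2, C8 and C9 each carry one hydrogen, and C6 carries the trifluoromethyl group. The alkyne `CC(=O)[C:1]#[CH:7]` has its triple bond at C1-C7. C1 carries the acetyl group, and the terminal carbon C7 carries one hydrogen. C9-C1 forms, joining a ring carbon to the alkyne carbon with the acetyl group. C2-C7 forms, joining the ring carbon bonded to oxygen to the terminal alkyne carbon. C8-C2 drops to a single bond, and C9-C6 drops to a single bond. C6-C8 rises to a double bond, and C1-C7 drops to a double bond. No bond of the drawn structures breaks. The product `CC(=O)[C:1]1=[CH:7][C@H:2]2OC(=O)[C@@H:9]1[C:6](C(F)(F)F)=[CH:8]2` is bicyclic: a new six-membered carbon ring runs through C1, C7, C2, C8, C6 and C9, and the ring oxygen and the carbonyl carbon form a bridge between C2 and C9. C2 now bears its hydrogen, the ring oxygen, C7 and C8, and C9 bears its hydrogen, the carbonyl carbon, C1 and C6. Electronic energies in the gas phase, barriers from the separated molecules; both levels on geometries from B3LYP-D3(BJ)/def2-SVP. This step's barrier reads 19.4 kcal/mol at M06-2X/def2-TZVP and 18.8 kcal/mol at ωB97M-V/def2-TZVP, a move by -0.6 kcal/mol. The 30 steps of its class computed alike show -0.6 kcal/mol in the median for that change, eight of ten between -1.0 kcal/mol and -0.2 kcal/mol: this step lies inside that span. The barrier at M06-2X/def2-TZVP with the class's median added came within 0.4 kcal/mol of the barrier at ωB97M-V/def2-TZVP in eight of ten or more of these steps: allow for as much on a next step of the class. On this step itself 19.4 kcal/mol with the median added gives 18.8 kcal/mol, 0.0 kcal/mol from the 18.8 kcal/mol at ωB97M-V/def2-TZVP: within that allowance; with nothing added the two barriers lie 0.6 kcal/mol apart; this step is itself among the 30 steps counted.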